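In `Fc1cccc([N:3]=[N+:6]=[N-:9])c1.C[C:8]#[C:7]Br>>C[c:8]1[n:3](-c2cccc(F)c2)[n:6][n:9][c:7]1Br` the groups on the reacting atoms can be read straight off the drawing. The step drawn here, read from left to right, is a 1,3-dipolar cycloaddition of an azide to an alkyne.

The azide `[N-:9]=[N+:6]=[N:3]c1cccc(F)c1` is a chain of three nitrogens. N3 is the inner end and is bonded to a benzene ring, which bears one fluorine at the meta position. N6 is the middle nitrogen, with the formal positive charge. N9 is the outer end, with the formal negative charge and nothing else attached to it. The alkyne `C[C:8]#[C:7]Br` is a chain of three carbons with a bromine at one end. Its two reacting atoms are the triply bonded carbons: C8 carries the methyl group and C7 carries the bromine. Neither carbon has a hydrogen on it. So both ends of the triple bond are substituted, and the two ends differ.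

The drawing pairs the ends in one particular way: N3, the nitrogen with the aryl group, meets C8, the carbon with the methyl group, and N9 meets C7, the carbon with the bromine. N3-C8 forms and N9-C7 forms, so two new bonds join the molecules. N6-N9 is drawn as a double bond in the azide and as a ring bond in the product. C8-C7 is drawn as a triple bond in the alkyne and as a ring bond in the product.

The product `C[c:8]1[c:7](Br)[n:9][n:6][n:3]1-c1cccc(F)c1` holds a new five-membered ring of three nitrogens and two carbons. In it N3 bears the aryl group, C8 the methyl group and C7 the bromine.

Barriers from the separated molecules, in electronic energy, in the gas phase, on geometries optimised at B3LYP-D3(BJ)/def2-SVP. At B3LYP-D3(BJ)/def2-SVP this step's barrier is 16.2 kcal/mol, at B3LYP-D3(BJ)/def2-TZVP 19.0 kcal/mol: a move by +2.8 kcal/mol. For that change the class's median is +3.6 kcal/mol over 125 steps computed alike; eight of ten lie between +3.0 kcal/mol and +4.8 kcal/mol; this step lies under the lower end of that span. For a next step of this class computed alike: add the class's median to the barrier at B3LYP-D3(BJ)/def2-SVP and allow for 1.2 kcal/mol: so near the sum came to the barrier at B3LYP-D3(BJ)/def2-TZVP in eight of ten or more of these steps. For this step the sum is 19.8 kcal/mol and the barrier at B3LYP-D3(BJ)/def2-TZVP 19.0 kcal/mol: 0.8 kcal/mol apart, within the allowance.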